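`C1CC1[C:3]([CH:9]=[CH2:2])=[CH2:6].C[N:4]=[O:5]>>C[N:4]1[CH2:6][C:3](C2CC2)=[CH:9][CH2:2][O:5]1`

`CO[C:3]([CH:9]=[CH2:2])=[CH2:6].C[N:4]=[O:5]>>CO[C:3]1=[CH:9][CH2:2][O:5][N:4](C)[CH2:6]1`

Each of the two reactions drawn here, read from left to right, is a hetero-Diels-Alder reaction of a diene with a heterodienophile.

What stays the same in both: the partner is nitrosomethane, with a methyl group on N4 and a double bond N4-O5, and the other molecule is a diene, with double bonds C6-C3 and C9-C2 joined through the single bond C3-C9. Both reactions make the same two new bonds: C6-N4 forms and C2-O5 forms. No atom pair gets parted. The rest is double bonds moving: C6-C3 drops to a single bond, C9-C2 drops to a single bond, N4-O5 drops to a single bond, and C3-C9 rises to a double bond.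

The one change is the group on C3. The cyclopropyl member has a three-membered carbon ring there, bonded to C3 through one of its ring carbons; the methoxy member has a methoxy group, bonded to C3 through its oxygen. Remember where that is: C3 is an inner diene carbon and takes no new bond partner, but it stands right next to C6, which takes the new bond to N4. Each product is a six-membered ring running N4, C6, C3, C9, C2, O5 and back to N4, with the methyl group on N4 and the varied group still on C3.

Two barriers that lie 1.0 kcal/mol or less apart count as too close to call; no structure is optimised anew in the solvent model: the geometries are the gas-phase ones; for either member a barrier is the height above the separated molecules; the kind of energy and the level stay the same throughout: electronic energy, at B3LYP-D3(BJ)/def2-SVP.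

In the gas phase, the cyclopropyl member has a barrier of 2.8 kcal/mol and the methoxy member one of 5.0 kcal/mol; the gap is 2.2 kcal/mol, and the lower barrier is the cyclopropyl member's.

In a conductor-like polarizable continuum model of acetonitrile one finds a barrier of 3.2 kcal/mol for the cyclopropyl member and of 5.1 kcal/mol for the methoxy member; between the two lies a gap of 1.9 kcal/mol, the cyclopropyl member being the lower.

The cyclopropyl member's barrier moves by +0.4 kcal/mol from the gas phase to the conductor-like model of acetonitrile, the methoxy member's by +0.1 kcal/mol: the gap (the methoxy member's barrier less the cyclopropyl member's) goes from +2.2 kcal/mol to +1.9 kcal/mol and so moves by 0.3 kcal/mol.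

Among 501 counted pairs that 513 reactions of the class form, the same change of medium moves a barrier by 0.9 kcal/mol in the median and a pair's gap by 0.6 kcal/mol, sizes without sign; eight of ten gaps move by 1.3 kcal/mol or less; among the 350 pairs with a called gap in the gas phase the order is the same in the conductor-like model of acetonitrile for 322, the other way round for none and too close to call for 28; this pair is one of those counted.

Turning to a further pair of the class, what the gap is in the gas phase serves as the estimate in the conductor-like model of acetonitrile, and 1.3 kcal/mol is what eight of ten keep within; a barrier by itself moves by 0.9 kcal/mol in the median, more than a gap (0.6 kcal/mol) but less than twice as far; none of these numbers says how accurate the continuum model is.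

This pair's gap moves by 0.3 kcal/mol, within the 1.3 kcal/mol that eight of ten keep; the order of the two holds, with the cyclopropyl member the lower in the gas phase as in the conductor-like model of acetonitrile.

How often such an estimate holds was counted on some computed cases of the class; for further cases it may hold less often.

Outside that comparison, on the same geometries, the more reliable ωB97M-V/def2-TZVP gives gas-phase barriers of 12.5 kcal/mol for the cyclopropyl member and 15.1 kcal/mol for the methoxy member.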